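Which bonds have to be made and which broken in `C[C:5]#[N+:1][S-:7].FC(F)(F)[C:4]#[CH:9]>>C[c:5]1[n:1][s:7][cH:9][c:4]1C(F)(F)F`?

As drawn, from left to right, this step is a 1,3-dipolar cycloaddition of a nitrile sulfide to an alkyne.

Two bonds are made: C5-C4 forms and S7-C9 forms. None is broken, as every connection between atoms in the two reactants is still present in the drawn product. Two further bonds stay in place but are drawn differently on the two sides. C5-N1 is a triple bond on the left and a ring bond on the right, and C4-C9 is likewise a triple bond on the left and a ring bond on the right.

What does each partner bring to these bonds? The nitrile sulfide `C[C:5]#[N+:1][S-:7]` is an open chain of three heavy atoms, C5, N1 and S7, with a methyl group on C5. N1 stands in the middle of the chain and carries a formal positive charge. S7 is the terminal atom, bonded to N1 alone, and carries a formal negative charge. The two ends of the chain are therefore C5 and S7.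

The alkyne `[CH:9]#[C:4]C(F)(F)F` has two carbons at its triple bond. C4 bears a trifluoromethyl group, and C9 bears a hydrogen.

Which end meets which? The methyl-bearing C5 joins the trifluoromethyl-bearing C4, and S7 joins the hydrogen-bearing C9.

What is new in the product? `C[c:5]1[n:1][s:7][cH:9][c:4]1C(F)(F)F` is a neutral five-membered ring that holds all five of these atoms, and the two formal charges of the nitrile sulfide no longer appear. The methyl and trifluoromethyl groups stand on neighbouring ring carbons, and S7 now has two ring neighbours, N1 and C9.

Counted from the complex of the two partners: electronic energies, gas phase, geometries from B3LYP-D3(BJ)/def2-SVP throughout. Counted from the separated molecules this step's barrier at B3LYP-D3(BJ)/def2-SVP is 1.2 kcal/mol: the two first bind to a complex 8.4 kcal/mol below them, and it is from that complex that the climb to the saddle point starts; so the barriers here count from it. One caution: in a basis of this size each partner borrows the other's basis functions once the two are close, which lowers the complex and the transition state by a few kcal/mol against the separated molecules (basis-set superposition). This step's barrier reads 9.6 kcal/mol at B3LYP-D3(BJ)/def2-SVP and 10.4 kcal/mol at B3LYP-D3(BJ)/def2-TZVP, a move by +0.8 kcal/mol. That move has a median of +0.5 kcal/mol in its class (363 steps computed alike) and runs from -0.4 kcal/mol to +1.0 kcal/mol in eight of ten: this step lies inside that span. The class's median move, +0.5 kcal/mol, is small: what counts on a next step of this class computed alike is the allowance: the barrier at B3LYP-D3(BJ)/def2-SVP with the median added came within 0.9 kcal/mol of the barrier at B3LYP-D3(BJ)/def2-TZVP in eight of ten or more of these steps. For this step the sum is 10.1 kcal/mol and the barrier at B3LYP-D3(BJ)/def2-TZVP 10.4 kcal/mol: 0.3 kcal/mol apart, within the allowance; with nothing added the two barriers lie 0.8 kcal/mol apart; this step is itself among the 363 steps counted.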